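`O=[C:1]1[C@@H]([CH3:6])C[O:4]1`

The bonds to account for are C6-C1, O4-H6, C6-H6 and O4-C1, in the step `O=[C:1]1[C@@H]([CH3:6])C[O:4]1>>O=[C:1]1[C@H](C[OH:4])[CH2:6]1`. In this step, as in every member of its class, a carbon-carbon bond forms, a hydrogen-oxygen bond forms, a carbon-hydrogen bond breaks and a carbon-oxygen bond breaks; the members are steps that start from one molecule, all from two public data sets and recomputed here. The sorting looks at the changing bonds and at which of them share an atom, at nothing beyond in the molecule; the members hold up to 10 non-hydrogen atoms.

What is the starting molecule? It is `[CH3:6][C@H]1C[O:4][C:1]1=O`, a lactone with a four-membered ring. The ring runs from the carbonyl carbon C1 through a methine carbon and a methylene carbon to the ring oxygen O4, and O4 is bonded back to C1. The methine carbon, the ring neighbour of C1, carries the methyl group, whose carbon is C6. H6 is one of the three hydrogens on C6.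

Which changes connect the reacting atoms? C6-H6 breaks, and O4-H6 forms. O4-C1 breaks, which opens the lactone ring, and C6-C1 forms. At the saddle point C1, O4, H6 and C6 form a ring of four atoms.

What is new in the product, `O=[C:1]1[CH2:6][C@H]1C[OH:4]`? It has a three-membered ring of C1, C6 and the old methine carbon, which makes it a cyclopropanone. C6 is now a ring methylene bonded to C1. O4 now bears the former H6, as the hydroxyl group of a hydroxymethyl substituent on the ring.

Gas phase, electronic energies, barriers from the minimum at the reactant end of the path; the geometries come from B3LYP-D3(BJ)/def2-SVP.

From M06-2X/def2-TZVP to ωB97M-V/def2-TZVP this step's barrier goes from 94.7 kcal/mol to 93.7 kcal/mol: by -1.0 kcal/mol. For that change the class's median is -2.6 kcal/mol over 37 steps computed alike; eight of ten lie between -3.6 kcal/mol and -1.1 kcal/mol; this step lies over the upper end of that span. For a next step computed alike expect the barrier at ωB97M-V/def2-TZVP within 1.5 kcal/mol of its barrier at M06-2X/def2-TZVP plus the class's median: the sum lay that near in eight of ten or more of the steps counted. If nothing is added, this step's barrier at M06-2X/def2-TZVP is 1.0 kcal/mol off the one at ωB97M-V/def2-TZVP; once the median is added the distance is 1.6 kcal/mol (the sum: 92.1 kcal/mol): outside the allowance; here the barrier at M06-2X/def2-TZVP taken as it is lies nearer than the sum. This step belongs to the 37 steps counted.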